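Start with what is drawn. One partner is ethane, `CC`, two saturated carbons that carry hydrogens and no other group. The other is `NO[N:7]=[O:4]`, in which N7 is doubly bonded to O4 and also carries an oxygen that in turn bears an amino group. The products are ethylene, `C=C`, and `NONO`. With the labels in place the step is `[CH3:5][CH3:6].NO[N:7]=[O:4]>>[CH2:5]=[CH2:6].NO[NH:7][OH:4]`. C5 gives up H5 and C6 gives up H6, so C5-H5 breaks and C6-H6 breaks. H5 goes to nitrogen and H6 goes to oxygen, so H5-N7 forms and H6-O4 forms. C6-C5 rises to a double bond, and N7-O4 drops to a single bond. The reacting atoms H5, C5, C6, H6, O4 and N7 form a ring of six atoms at the transition state.

What would one expect from these structures alone? The forecaster reasoned that nothing on ethane helps its carbon-hydrogen bonds to break, and it thought that the oxygen-linked amino group next to N7 would do little to pay for breaking both. The barrier was therefore expected to be high. The forecaster argued that oxygen is the more electronegative acceptor, so H6 should move to O4 before H5 moves to N7. The forecaster judged that the two sides of the reaction should lie close in energy, so the transition state should sit in the middle of the path. It also expected a single continuous stage with no resting place on the way.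

Now to the calculation, with two conventions up front. For the energies, barriers are counted from the complex of the two partners; unless something else is named they are given in electronic energy, in the gas phase, at B3LYP-D3(BJ)/def2-SVP. For the bonds, bond orders are Wiberg bond orders in the IAO basis and charges are IAO charges.

Follow the path from the ethane end and look at the four bonds to the two travelling hydrogens. At the start of the stretch the question is where H5 and H6 stand relative to their carbons and their acceptors: 3% into the stretch of the path in which the bonds change, the electronic energy at B3LYP-D3(BJ)/def2-SVP in the gas phase stands at 18.0 kcal/mol above the complex of the two partners; H5-N7 is 1.84 Å long (bond order 0.06), H6-O4 is 1.95 Å long (0.03), C5-H5 is 1.10 Å long (0.89), C6-H6 is 1.10 Å long (0.93).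

Next, look for the top of the climb. The calculation places it with a barrier in electronic energy above the complex of the two partners at B3LYP-D3(BJ)/def2-SVP in the gas phase that comes to 52.6 kcal/mol. Single-point energies on the same geometries lead to a barrier in electronic energy above the complex of the two partners at ωB97M-V/def2-TZVP//B3LYP-D3(BJ)/def2-SVP in the gas phase that comes to 60.4 kcal/mol. On the height: the blind forecast of 52.0 kcal/mol for the barrier in electronic energy above the complex of the two partners at B3LYP-D3(BJ)/def2-SVP in the gas phase was 0.6 kcal/mol too low, which counts as a hit.

Where along the bond changes does that top sit? The transition state lies at 62% of the stretch of the path in which the bonds change. As to its position, the blind forecast that the transition state would be central does not hold: judged by how far the bond changes have come, the transition state is late.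

Which hydrogen has moved further there? For the two new bonds, at the transition state, H5-N7 is further along than H6-O4. For the hydrogen H6 itself, at the transition state, C6-H6 and H6-O4 are about equally far along. Concerning the sequence over the whole path, the blind forecast that H6-O4 would change before H5-N7 along the path has the numbers leaning against it: they put H5-N7 ahead, though not by enough on every measure for a firm call.

Past the top, look again at the same four bonds, now from the side of ethylene and the reduced partner: 99% into the stretch of the path in which the bonds change, the electronic energy at B3LYP-D3(BJ)/def2-SVP in the gas phase stands at 36.3 kcal/mol above the complex of the two partners; H5-N7 is 1.04 Å long (bond order 0.86), H6-O4 is 0.99 Å long (0.77), C5-H5 is 1.98 Å long (0.04), C6-H6 is 1.78 Å long (0.09). At this level the product end of the stretch lies higher in energy than the ethane end, whereas the forecaster had expected the two sides to lie close.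

That leaves the shape of the route between those two ends. The blind forecast that the path would run in one stage holds: the path has a single stage.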